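A forecaster looking at `CCO/[C:5](=[CH:1]/[O:7][C:4](C)=O)[C:8](C)=[O:9]>>CCO/[C:5]([CH:1]=[O:7])=[C:8](\C)[O:9][C:4](C)=O` would first see the acetyl carbon C4 passing from one oxygen to another.

As drawn, from left to right, this step is a 1,5-shift of an acyl group between the two oxygens of an enol ester of a 1,3-dicarbonyl compound.

On the left, C4 carries a methyl group and a carbonyl oxygen and is bonded to O7. O7 is attached to C1, which is joined by a double bond to C5. C5 bears the ethoxy group and is joined to C8, and C8 carries a methyl group and the ketone oxygen O9. On the right, C4 is bonded to O9, C1 and O7 make up an aldehyde group, and the double bond lies between C5 and C8. At the acyl carbon, O9-C4 forms and O7-C4 breaks. In the chain between the two oxygens, C5-C1 drops to a single bond, C8-C5 rises to a double bond, C1-O7 rises to a double bond and O9-C8 drops to a single bond.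

The forecaster reasoned that C4 would pass through a tetrahedral-like arrangement with two long partial bonds to oxygen. It reasoned that the two oxygens were so similar in kind that the transition state would be central. The two distances at C4 were expected to be nearly equal, and the forecaster judged that the breaking bond would be a little shorter than the forming one. A cost was expected on two counts: the carbonyl carbon would have to rehybridise, and a weak oxygen nucleophile would have to attack. The forecaster concluded that the step would have to pay for both with no catalysing proton to help.

The calculation comes next, beginning with the energy of the step. Unless something else is named, barriers are counted from the reactant at its lowest located minimum and given in enthalpy, in the gas phase, at ωB97M-V/def2-TZVP//B3LYP-D3(BJ)/def2-SVP. For the step as a whole the calculation has a reaction energy of 1.8 kcal/mol between the reactant and the product, each at its lowest located minimum, in enthalpy at ωB97M-V/def2-TZVP//B3LYP-D3(BJ)/def2-SVP in the gas phase. The path has a single stage. On the way to the transition state the computed path has a barrier that comes to 18.1 kcal/mol above the reactant at its lowest located minimum, in enthalpy at ωB97M-V/def2-TZVP//B3LYP-D3(BJ)/def2-SVP in the gas phase. The blind forecast of 33.0 kcal/mol for the barrier in enthalpy above the reactant at its lowest located minimum at ωB97M-V/def2-TZVP//B3LYP-D3(BJ)/def2-SVP in the gas phase lies 14.9 kcal/mol over the calculated value.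

Next come the distances around C4. The two ends of the path have O7-C4 at 1.38 Å at the reactant end of the path and O9-C4 at 1.38 Å at the product end of the path. The optimised saddle point has O9-C4 at 1.75 Å at the transition state. The forecast of 2.00 Å for O9-C4 is 0.25 Å longer than the calculated value. On the other side of the acyl carbon stands O7-C4 at 1.75 Å. The forecast of 1.90 Å for O7-C4 is 0.15 Å longer than the calculated value and counts as a hit.

The remaining question is how far each bond has come at the transition state. In what comes now, by bond order is meant the Wiberg bond order in the IAO basis, by charge the IAO charge, at B3LYP-D3(BJ)/def2-SVP. The two bonds at C4 appear as O9-C4 with a bond order of 0.46 at the transition state and O7-C4 with a bond order of 0.47. Within the chain, the carbon-carbon bonds appear as C8-C5 with a bond order of 1.29 and C5-C1 with a bond order of 1.37. The carbon-oxygen bonds of the chain appear as C1-O7 with a bond order of 1.41 and O9-C8 with a bond order of 1.40.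

The atoms at the reacting centre can be read the same way. The acyl carbon shows a charge of 0.54 e on C4 at the reactant end of the path and a charge of 0.55 e on C4 at the transition state. The departing oxygen shows a charge of -0.32 e on O7 at the reactant end of the path and a charge of -0.38 e on O7 at the transition state. The receiving oxygen shows a charge of -0.41 e on O9 at the reactant end of the path and a charge of -0.39 e on O9 at the transition state.

On the scale of the whole path, O9-C4 has made 46% of its change in bond order, and O7-C4 has made 53% of its change in bond order. On average the two forming and breaking bonds stand at 50% of their change in bond order. The blind forecast that the transition state would be central holds: the transition state is central.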